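Question: what does "the barrier" mean for the rearrangement of `[CH2:1]=[CH:5][O:9][C@@H:4]([CH:7]=[CH2:8])Cc1ccccc1` to `O=CCC/C=C\Cc1ccccc1`, and how does its value depend on the way it is quoted?

As drawn, O9 links the allylic carbon C4 to a vinyl group made of C5 and C1. C4 also carries a benzyl group and the vinyl group C7 and C8. The ends C1 and C8 bear only hydrogen. In the step C1-C8 forms and O9-C4 breaks. C5-O9 rises to a double bond and C4-C7 rises to a double bond, while C1-C5 drops to a single bond and C7-C8 drops to a single bond. The reacting atoms form a ring of six atoms at the transition state, in a chair shape.

The forecaster reasoned that the benzyl group on C4 would ease the loss of the carbon-oxygen bond. It thought that the cis alkene would demand an axial benzyl group at some cost, and it expected a barrier in the usual range of plain aliphatic cases. The forecaster argued that trading a carbon-oxygen single bond and a carbon-carbon pi bond for a carbon-carbon single bond and a carbonyl pi bond should release energy.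

For the energies, the level is ωB97M-V/def2-TZVP//B3LYP-D3(BJ)/def2-SVP in the gas phase and the energies are given in electronic energy, unless something else is named; a barrier is counted from the reactant at its lowest located minimum. The calculation finds a barrier of 33.3 kcal/mol in electronic energy above the reactant at its lowest located minimum at ωB97M-V/def2-TZVP//B3LYP-D3(BJ)/def2-SVP in the gas phase. On the height of the saddle point, the blind forecast of 28.0 kcal/mol for the barrier in electronic energy above the reactant at its lowest located minimum at ωB97M-V/def2-TZVP//B3LYP-D3(BJ)/def2-SVP in the gas phase lies 5.3 kcal/mol under the calculated value. The two sides of the step are separated by a reaction energy of -17.3 kcal/mol in electronic energy between the separate, relaxed molecules of the two sides at ωB97M-V/def2-TZVP//B3LYP-D3(BJ)/def2-SVP in the gas phase. The blind forecast of -20.0 kcal/mol for the reaction energy in electronic energy between the separate, relaxed molecules of the two sides at ωB97M-V/def2-TZVP//B3LYP-D3(BJ)/def2-SVP in the gas phase lies 2.7 kcal/mol under the calculated value.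

The starting point of the count comes next. Counting along the path itself yields a barrier of 30.2 kcal/mol in electronic energy above the minimum at the reactant end of the path at ωB97M-V/def2-TZVP//B3LYP-D3(BJ)/def2-SVP in the gas phase.

The level of theory is the remaining choice, with the geometries kept as they are: the barrier in electronic energy above the reactant at its lowest located minimum in the gas phase, always with the saddle point and the minima on both sides as optimised at B3LYP-D3(BJ)/def2-SVP, comes to 27.3 kcal/mol at B3LYP-D3(BJ)/def2-SVP, 33.6 kcal/mol at M06-2X/6-31G(d), 34.4 kcal/mol at ωB97X-D/def2-SVP, 33.5 kcal/mol at ωB97X-D/def2-TZVP and 33.3 kcal/mol at ωB97M-V/def2-TZVP. Against the level of the geometry, going from B3LYP-D3(BJ)/def2-SVP to M06-2X/6-31G(d)//B3LYP-D3(BJ)/def2-SVP, in electronic energy in the gas phase, raises the barrier, counted from the reactant at its lowest located minimum, by 6.2 kcal/mol. In the same comparison, going from B3LYP-D3(BJ)/def2-SVP to ωB97X-D/def2-SVP//B3LYP-D3(BJ)/def2-SVP, in electronic energy in the gas phase, raises the barrier, counted from the reactant at its lowest located minimum, by 7.0 kcal/mol. With the other basis set, going from B3LYP-D3(BJ)/def2-SVP to ωB97X-D/def2-TZVP//B3LYP-D3(BJ)/def2-SVP, in electronic energy in the gas phase, raises the barrier, counted from the reactant at its lowest located minimum, by 6.1 kcal/mol.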